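`C[n:7]1[n:3][n:9][c:4](-c2ccccc2C(F)(F)F)[n:5]1`

The groups come first: a methyl group sits on N7, and a benzene ring sits on C4. That benzene ring carries a trifluoromethyl group on the ring carbon directly beside the one bonded to C4. The step as drawn is `C[n:7]1[n:3][n:9][c:4](-c2ccccc2C(F)(F)F)[n:5]1>>C[N-:7][N+:5]#[C:4]c1ccccc1C(F)(F)F.[N:3]#[N:9]`. The step drawn here, read from left to right, is a loss of dinitrogen from a 2-substituted tetrazole to a nitrile imine.

On the left stands one molecule, `C[n:7]1[n:3][n:9][c:4](-c2ccccc2C(F)(F)F)[n:5]1`. Its five-membered ring holds four nitrogens and one carbon, in the order N7, N3, N9, C4, N5 and back to N7. N7 and C4 are the two ring atoms with a substituent; N3, N9 and N5 carry none. On the right stand two molecules. One is `C[N-:7][N+:5]#[C:4]c1ccccc1C(F)(F)F`, an open chain of C4, N5 and N7: C4 bears the benzene ring and is joined to N5 by a triple bond as drawn, N5 has a formal positive charge, and N7 has a formal negative charge and bears the methyl group. The other is `[N:3]#[N:9]`, dinitrogen, made of N3 and N9 joined by a triple bond as drawn.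

Two bonds break: C4-N9 and N7-N3. Breaking them opens the ring at two places and separates the N3 and N9 pair from the other ring atoms. No two atoms that are apart on the left are bonded on the right. The new features of the product side are the two triple bonds as drawn, C4-N5 and N3-N9.

The energies are electronic, in the gas phase; reaction energies are differences between the separate, relaxed molecules of the two sides; both levels are run on one set of geometries, from B3LYP-D3(BJ)/def2-SVP. This step's reaction energy reads 20.3 kcal/mol at B3LYP/def2-SVP and 23.5 kcal/mol at B3LYP-D3(BJ)/def2-SVP; the shift is +3.2 kcal/mol. Among the 274 steps counted for this class, shifts run from +2.9 kcal/mol to +4.3 kcal/mol in eight cases of ten, with a median of +3.6 kcal/mol; this step, one of those counted, lies inside that span. Given a further step of the class, the reaction energy at B3LYP-D3(BJ)/def2-SVP is estimated as the one at B3LYP/def2-SVP plus 3.6 kcal/mol, give or take 0.7 kcal/mol (how far that span reaches from its median); that margin is on the change of level alone. This step by the rule: 20.3 kcal/mol plus 3.6 kcal/mol comes to 23.9 kcal/mol, where B3LYP-D3(BJ)/def2-SVP gives 23.5 kcal/mol, 0.4 kcal/mol away, inside the margin.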